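How high is the barrier for this step at a cobalt centre, and what in the drawing bears on the answer? The drawing gives the start and the end of the step: `[CoH:5]<-1(<-[C-]#[O+])(<-[C-:1]#[O+])(<-[CH:3](CN([C@H]2[C@@H](NC(=O)c3ccc(c(c3)Cl)Cl)CCCC2)C)=[CH2:4]1)<-[C-]#[O+]>>[Co:5](<-[C-]#[O+])([CH2:4][CH2:3]CN([C@H]1[C@H](CCCC1)NC(=O)c1ccc(Cl)c(c1)Cl)C)(<-[C-:1]#[O+])<-[C-]#[O+]`

As drawn, the step is an insertion of an alkene into a cobalt-hydrogen bond that gives the linear alkyl. What does the metal hold before anything moves? The ligands on Co5 at the start include three carbon monoxide ligands. Besides these, Co5 holds the hydrogen H5 as a hydride and, side-on, the alkene C3-C4. The carbon C3 bears the remainder of the substrate: a methylene leads to a tertiary amine, whose nitrogen carries a methyl group and a cyclohexane ring, and the neighbouring ring carbon holds the amide of a dichlorobenzoic acid. The ring, the amine and the amide keep all their bonds in this step. Which atoms take part, then? C3-H5 forms while Co5-H5 and Co5-C3 turn into an agostic contact. The drawing ends with C4 as the alkyl carbon on Co5, joined to C3.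

OrbMol v2 (a neural network potential) supplied both energies and geometries; OrbMol v2 approximates ωB97M-V/def2-TZVPD, and a small network trained at this level on like steps corrected geometries and energies alike. The drawing leaves several matters open. How does the alkene stand against the hydride at the start? The alkene starts lined up with the bond from Co5 to H5. Does the carbonyl carbon C1 keep its place on Co5? At the start C1 stands opposite H5 on Co5, and at the end it stands beside H5. And does the drawing tell the whole story of H5 and C3? The drawing omits it, but at the end H5 and C3 are still held by Co5, an agostic contact.

What shape does the step take along its path? The metal-hydride contact comes first. Co5-H5 reads 1.49 Å at the saddle, against 1.48 Å at the start and 1.74 Å at the end. The new carbon-hydrogen contact follows. C3-H5 moves from 1.63 Å at the saddle to 1.17 Å at the end. The alkene carbons come next. At the start Co5-C3 is 2.23 Å, at the transition state 2.14 Å, at the end 2.23 Å. At the saddle point Co5-C4 is 2.08 Å, at the end 1.96 Å. C3-C4 is 1.36 Å at the start, 1.40 Å at the transition state and 1.50 Å at the end. The angles complete the picture. At the saddle point the angle C4-Co5-H5 comes to 88°, and the angle Co5-H5-C3 measures 86° in the transition structure.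

How high, then, is the barrier? Barriers are counted from the starting minimum, as gas-phase electronic energy. The step passes through a saddle point 2.7 kcal/mol above the start. The path started from a single starting conformer. And where does it finish? The step ends 4.3 kcal/mol below its start. What remains to be weighed? One barrier of the step, forward or back, lies near the method's error. Electronic energies include no zero-point energy, and a hydrogen moves in this step. All three points were calculated as singlets. Forms with the ligands rearranged were not computed. No other reactive group of the molecule was tried. Which carbon ends on cobalt was set by the drawing and not found by the calculation.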